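The same bonds hold on both sides of this step, and one drawing serves for start and end: `Nc1nc(N)c2c(n1)n[c:1]([NH2:4])[c:5](-[c:8]1[c:2]([CH3:10])ccc[cH:9]1)[n:7]2`. What happens here is the passage of two joined aromatic rings through one plane. One partner is a fused pair of rings, a pteridine core whose pyrimidine half carries amino groups and whose pyrazine half holds C1, C5 and N7. The other partner is a benzene ring, and C8-C5, the single bond joining them, serves as the axis. Energies and coordinates were produced by a neural network potential, OrbMol v2. Everything that turns here hangs on that bond, and the drawing sets out what flanks it on each ring. The pyrimidine half touches neither flank and stays at the far end of the core. Next to the axis, C1 bears an amino group, N7 is bare, C2 bears a methyl group and C9 bears a hydrogen.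

These neighbours leave several questions open. Which atoms meet as the rings pass, and which contact comes tightest on each edge? How far do the rings approach one plane, and do the axis and the angle at C5 give way? Does anything besides the rings move? What does the passage cost, and do start and end lie level?

The potential imitates ωB97M-V/def2-TZVPD. The named hydrogens belong as follows: H9 sits on C9, H4 on N4, and H10 on the carbon attached to C2. The account of the shape begins with the twist. Before the turn the twist of one ring against the other is about 65°, at the transition state 13°, after the turn about 65°. The torsion C2-C8-C5-C1 is 165° in the transition state. At the transition state C2 faces N7 and C9 faces C1. On the edge where C2 faces N7, the closest contact at the saddle point is H10···N7 at 2.41 Å. Where C9 passes C1, H9···H4 closes to 1.73 Å at the saddle. The frame around the axis comes next. C8-C5 is 1.50 Å at the transition state, against 1.49 Å before the turn and 1.49 Å after the turn. The angle C8-C5-C1 runs from 121° through 127° at the saddle to 121°. The group joined through C1-N4 turns as well.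

Energies come last. Gas-phase electronic energy is meant, measured from the starting minimum. The passage requires a saddle point 12.2 kcal/mol above the start. The path was traced from one initial conformer. The end minus the start comes to 0.1 kcal/mol, and the two count as level. Only this passage was computed, not the one that brings C2 past C1.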